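Seeing the two structures, the forecaster thought of a ring opening joined to a shift of an alkyl group from one carbon to its neighbour. Before I retell the rest, I read the structures for myself. The reactant is `[H]/N=[C:4]1\[N:1](C)[C@:8]1(C)[CH:3](C)C` and the product is `[H]/N=[C:4](\[C:8](C)=[N:1]/C)[CH:3](C)C`. In the reactant, N1, C4 and C8 make a three-membered ring. C4 carries the exocyclic imine nitrogen, N1 carries a methyl group, and C8 carries a methyl group and the isopropyl carbon C3. In the product the ring is gone. C4-N1 breaks, C3-C8 breaks, C3-C4 forms, and C8-N1 rises to a double bond. C4 and C8 are bonded on both sides, so the product is an open chain with two imine groups on neighbouring carbons. The four reacting atoms C3, C4, N1 and C8 form a four-membered ring at the transition state.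

Now the forecast. The forecaster reasoned that the barrier would depend mostly on how well the isopropyl group bridges C8 and C4 while the ring bond stretches. It reasoned that a secondary alkyl group should migrate reasonably well, since the lone pair on N1 would support the carbon being left. The forecaster pictured C4 as a willing acceptor for the incoming group. It thought that a neutral closed-shell shift joined to the cleavage of a ring bond would nevertheless cost something, and it guessed its barrier on that footing. On the position, the forecaster argued that a product much more stable than the reactant should keep the transition state from being late. It also argued that both breaking bonds would have to stretch before the new bond to C4 counts for anything, and so it guessed a central transition state. For the lengths, the forecaster expected C3-C8 and C4-N1 to be stretched to about the same value. It thought that C4-N1 would be the one to break more readily.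

Next, the geometry of the saddle point. The calculation gives 2.04 Å for C3-C8 and 2.38 Å for C4-N1 and 2.34 Å for C3-C4 at the transition state. A note on terms for what comes next: by bond order is meant the Wiberg bond order in the IAO basis, by charge the IAO charge, at B3LYP-D3(BJ)/def2-SVP on the data set's geometries. The calculation puts C3-C8 with a bond order of 0.40 at the transition state, C4-N1 with a bond order of 0.24 and C3-C4 with a bond order of 0.27. The fourth bond appears as C8-N1 with a bond order of 1.42. On how far each breaking bond has come: C3-C8 has made 59% of its change in bond order, and C4-N1 has made 81% of its change in bond order. For the forming bond, C3-C4 has made 28% of its change in bond order. Over the set, on average the three forming and breaking bonds stand at 56% of their change in bond order. The charges I want to keep beside these are a charge of -0.44 e on N1 and a charge of 0.19 e on C4.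

Now the energies, and the convention for them: barriers are counted from the reactant as the data set optimised it on its own; unless something else is named they are given in electronic energy, in the gas phase, at B3LYP-D3/TZVP. The RGD1 data set reports no path followed from this saddle point at a DFT level; it assigned the saddle point to this reaction with a trained classifier; the energies, at B3LYP-D3/TZVP, are the set's own, and the bond orders and charges are ours, at B3LYP-D3(BJ)/def2-SVP on the set's geometries. The data set lists this step in the opposite direction: the side told here as the reactant is the one that it lists as the product, and the barrier told here is counted from the data set's own energies of the saddle point and of that side. For the climb the calculation gives a barrier of 59.2 kcal/mol in electronic energy at B3LYP-D3/TZVP in the gas phase (above the reactant as the data set optimised it on its own). Between the two sides it gives a -21.4 kcal/mol reaction energy in electronic energy at B3LYP-D3/TZVP in the gas phase (between the molecules of the two sides, each as the data set optimised it on its own). For the way back it gives a reverse barrier in electronic energy at B3LYP-D3/TZVP in the gas phase (above the product as the data set optimised it on its own) that comes to 80.5 kcal/mol.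

The verdicts, item by item. On the barrier: the blind forecast of 35.0 kcal/mol for the barrier in electronic energy at B3LYP-D3/TZVP in the gas phase (above the reactant as the data set optimised it on its own) came out 24.2 kcal/mol too low. On the position of the transition state: the blind forecast that the transition state would be central holds: this is a central transition state. On the bond to the migrating carbon: the blind forecast of 2.00 Å for C3-C8 at the transition state came out 0.04 Å too short, which counts as a hit. On the ring bond: the forecast of 1.95 Å for C4-N1 came out 0.43 Å too short.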